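Bonds to make and break, read from `C[Se@@:9]([CH2:1][C:8](c1ccc(Cl)cc1)=[CH2:6])=[O:3]>>C[Se:9][O:3][CH2:6][C:8](c1ccc(Cl)cc1)=[CH2:1]`: C6-O3 has to be made and C1-Se9 has to be broken. As drawn, from left to right, this step is a [2,3]-sigmatropic rearrangement of an allylic sulfoxide or selenoxide (the Mislow-Evans type).

The starting molecule, `[CH2:6]=[C:8]([CH2:1][Se@:9](C)=[O:3])c1ccc(Cl)cc1`, is neutral as drawn and is built around the selenium atom Se9. Three groups are attached to Se9: a methyl group, the oxygen O3 by a double bond, and an allyl chain through its carbon C1. That chain runs from C1, a methylene carbon, to C8 and ends at C6, a methylene carbon joined to C8 by the double bond. C8 is the middle carbon of the chain and carries a para-chlorophenyl ring. The ring stays on C8 on both sides of the arrow, and none of its bonds changes. Se9 is drawn as a stereocentre with a defined configuration.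

The two atoms that have to meet are O3, on selenium, and C6, at the other end of the chain. At the saddle point the reacting atoms form a ring of five atoms: Se9, C1, C8, C6 and O3. In this one step C6-O3 forms and C1-Se9 breaks. C8-C1 rises to a double bond, C6-C8 drops to a single bond, and Se9-O3 drops to a single bond.

What is new in the product, `[CH2:1]=[C:8]([CH2:6][O:3][Se:9]C)c1ccc(Cl)cc1`, is the carbon-oxygen bond at C6: the allyl chain now hangs on oxygen by the end that was the alkene methylene, and C1 is the new methylene end of the double bond. Se9 now bears just the methyl group and O3, each by a single bond, and is drawn with no stereocentre.

Counted from the reactant at its lowest located minimum; in this class one molecule passes through the saddle point; all at B3LYP-D3(BJ)/def2-SVP in the gas phase, the geometries and harmonic frequencies too. Added here is the change in zero-point energy, the energy that a molecule's vibrations keep even at absolute zero. A correction of -0.5 kcal/mol leads from 10.9 kcal/mol in electronic energy to 10.4 kcal/mol with zero-point energy. Over 114 counted reactions of the class: a median of -0.7 kcal/mol, -1.0 kcal/mol to -0.5 kcal/mol for four in five. For a further reaction of the class: its electronic barrier less 0.7 kcal/mol, margin 0.3 kcal/mol: enough in at least four of five counted reactions. What the median correction gives here, 10.2 kcal/mol, misses the computed 10.4 kcal/mol by 0.2 kcal/mol: inside the margin.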